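`C=[CH:3][NH:2][C:1](ON)=[O:7]`

A: In step 1 C3-O7 forms and C3-N2 breaks. The starting molecule is `C=CNC(=O)ON`, with labels `C=[CH:3][NH:2][C:1](=[O:7])[O:5]N`. N2 bears the vinyl carbon C3, one hydrogen and the carbonyl carbon C1. C1 in turn holds O7 by a double bond and O5 by a single bond, and O5 bears an amino group.

B: The vinyl group, then, changes hands from N2 to O7, with C1 between the two. What does that leave behind?

A: It leaves `[H]/N=C(\ON)OC=C`, with labels `[H]/[N:2]=[C:1](/[O:7][CH:3]=C)[O:5]N`. O7 is bonded to both C1 and C3 in this product, an ether oxygen where the reactant has a carbonyl oxygen. C1-O7 drops to a single bond. C1-N2 rises to a double bond, and N2 is left with C1 and one hydrogen as its only neighbours. O5 and its amino group stand on C1 in both drawings.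

B: Both drawn molecules are open chains. Which atoms form the ring at the saddle point?

A: C3, N2, C1 and O7: the reacting atoms form a ring of four atoms there.

B: What distances does C3 have to its two partners in that picture?

A: The optimised saddle point has C3-O7 at 1.81 Å and C3-N2 at 1.91 Å at the saddle point of step 1.

B: And the bond orders around the ring? Say what the term means before you use it.

A: By bond order is meant the Wiberg bond order in the IAO basis, by charge the IAO charge, at B3LYP-D3(BJ)/def2-SVP on the data set's geometries. For the two bonds at C3 the calculation finds a bond order of 0.49 for C3-O7 at the saddle point of step 1 and a bond order of 0.47 for C3-N2. The two bonds at C1 come with a bond order of 1.50 for C1-N2 and a bond order of 1.27 for C1-O7.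

B: How high is the barrier, and by which convention is it counted?

A: The convention comes before the number. A barrier counts from the side before its step, each molecule optimised on its own; all energies are electronic energies, without zero-point or thermal corrections, at B3LYP-D3/TZVP in the gas phase. Energies: the RGD1 data set's own, at B3LYP-D3/TZVP; bond orders and charges: ours, at B3LYP-D3(BJ)/def2-SVP on its geometries; the set tied each saddle point to its reaction by a trained classifier and reports no path followed from any of them at a DFT level. For the vinyl transfer the data set has a barrier of 76.1 kcal/mol for step 1. Beside it stands a reaction energy of 30.4 kcal/mol for step 1.

B: You are about to use the labels in a further entry of the data set. What is a label worth there?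

A: That needs saying now. One atom, one label, from the first structure to the last: that is our bookkeeping. Among like atoms of a molecule the calculations do not say which one carries a label on. In step 2 C3-O5 forms and C3-O7 and C1-O5 break. The reactant of this step is `[H]/[N:2]=[C:1](\[O:5]N)[O:7][CH:3]=C`, as drawn above. In it C3 is bonded to O7, O5 is bonded to C1, and C3 and O5 are not bonded to each other.

B: Two bonds break and one forms. Does the molecule come apart?

A: Yes, into `N=C=O`, with labels `[O:7]=[C:1]=[NH:2]`, and `C=CON`, with labels `C=[CH:3][O:5]N`. One product holds C1 with O7 and N2, each doubly bonded to it. C1-O7 rises to a double bond. The other product holds the vinyl group on O5, and O5 bears its amino group as in the reactant of this step.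

B: Which atoms make up the ring at this saddle point?

A: C3, O7, C1 and O5: here too the reacting atoms form a ring of four atoms. N2 stands outside it, on C1.

B: What are the distances along the three bonds that form or break?

A: The picture at this saddle point shows C3-O5 at 1.77 Å and C3-O7 at 1.87 Å and C1-O5 at 1.57 Å at the saddle point of step 2. The new bond comes with a bond order of 0.50 for C3-O5, and the two breaking bonds with a bond order of 0.43 for C3-O7 and a bond order of 0.64 for C1-O5. The fourth bond of the ring has a bond order of 1.34 for C1-O7.

B: And the energies of this entry?

A: Its energies give a barrier of 57.4 kcal/mol for step 2. Next comes a reaction energy of -7.8 kcal/mol for step 2. For the back reaction there is a reverse barrier of 65.1 kcal/mol for step 2.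

B: What has changed between the two ends of the chain, by the labels?

A: Here is the whole list. From the first structure to the last, by the labels: C3-O5 is there at the end and was not at the start; C3-N2 and C1-O5 were there at the start and are not at the end; C3-O7 forms and breaks again on the way.

B: Now lay the two entries end to end. What do the numbers say about the joined chain, and what do they leave unsaid?

A: A word of caution comes in front. No number here says that a molecule would take this road. Each step stands in the data set as an entry of its own, and we have laid them end to end: one entry's product is the next entry's reactant, and its energies in the two entries agree within 0.05 kcal/mol. On the joined scale we have the saddle point of step 1 lying 76.1 kcal/mol above the starting molecule. The first group is about the single barriers set against the heights on the joined chain. The largest barrier is step 1's, 76.1 kcal/mol; the largest rise, 87.8 kcal/mol, runs from the starting molecule to step 2's saddle point: judged by electronic energy, no step of this chain is called the slowest. The saddle point of step 2 lies 87.8 kcal/mol above the starting molecule: the product of step 1 lies 30.4 kcal/mol above the starting molecule, and step 2's barrier of 57.4 kcal/mol comes on top of that. This chain ends 22.6 kcal/mol above the starting molecule.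

B: And the rest?

A: The second group is about the top of the chain and the two directions from the product of the first step. The saddle point of step 2, 87.8 kcal/mol above the starting molecule, is the highest point of this chain. From the starting molecule to the saddle point of step 2 this chain rises by 87.8 kcal/mol: the largest rise from any of its points to a later saddle point. The way on from the product of step 1, 57.4 kcal/mol to get over step 2's saddle point, is higher than the way back, 45.7 kcal/mol to get over step 1's.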